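Take the drawing, `CC(=O)O/[CH:8]=[CH:9]/[CH:2]=[CH2:7].C[C:5](c1ccco1)=[S:1]>>CC(=O)O[C@@H:8]1[CH:9]=[CH:2][CH2:7][C@:5](C)(c2ccco2)[S:1]1`, and find C7-C5 and C8-S1: these are the two bonds that have to be made. As drawn, from left to right, this step is a hetero-Diels-Alder reaction of a diene with a thiocarbonyl compound.

What is the diene? It is `[CH2:7]=[CH:2]/[CH:9]=[CH:8]/OC(C)=O`, a chain of four carbons running C7, C2, C9, C8, drawn with double bonds at C7-C2 and C9-C8. Its two ends are the reacting carbons. C7 is a bare methylene end, and C8 carries one hydrogen and the oxygen of an acetate ester. Across C9-C8, you see that oxygen and C2 drawn trans to each other.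

What does the other molecule bring? `C[C:5](=[S:1])c1ccco1` is a thioketone, with its double bond between C5 and S1. C5 carries a methyl group and a furan ring, joined through the ring carbon next to the furan oxygen.

Which other bonds change? Three of the double bonds drawn on the left change. C7-C2 drops to a single bond, C9-C8 drops to a single bond, and C5-S1 drops to a single bond. C2-C9 rises to a double bond.

What is new in `CC(=O)O[C@@H:8]1[CH:9]=[CH:2][CH2:7][C@:5](C)(c2ccco2)[S:1]1`? You find a six-membered ring holding S1, with C8 and C5 as the two ring neighbours of the sulfur. C8 now bears the acetate oxygen and a hydrogen beside S1 and C9. C5 bears the methyl group and the furan ring beside S1 and C7. Both are drawn as stereocentres.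

The two barriers told here count from the separated molecules; in this class two molecules meet at the saddle point; all at B3LYP-D3(BJ)/def2-SVP in the gas phase, the geometries and harmonic frequencies too. No vibration is ever at rest; what all of them keep at absolute zero is the zero-point energy, and its change enters the barrier. For this step the calculation gives 7.9 kcal/mol in electronic energy and 9.3 kcal/mol with zero-point energy: its correction is +1.4 kcal/mol. Four in five of 148 counted steps of the class show a correction from +0.9 kcal/mol to +1.8 kcal/mol, median +1.4 kcal/mol; this step's correction lies inside that range. Once 1.4 kcal/mol was added, the electronic barrier came within the margin, 0.5 kcal/mol, of the barrier with zero-point energy in at least four of five counted steps; estimate a further step likewise. For this step the sum is 9.3 kcal/mol, the computed barrier 9.3 kcal/mol: a gap of 0.0 kcal/mol, inside the margin.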